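Start with what the forecaster could see, and what it could not: it had the two structures, the bonds that change, the level and the medium, and it had no number from the calculation. You have the same view here: `CC/[CH:6]=[N+:2](/C)[CH2-:3].CS[C:1]#[CH:5]>>CC[C@@H:6]1[N:2](C)[CH2:3][C:1](SC)=[CH:5]1`. The step drawn here, read from left to right, is a 1,3-dipolar cycloaddition of an azomethine ylide to an alkyne. Partner A is `[CH2-:3]/[N+:2](C)=[CH:6]\CC`, which bears N2, C3 and C6, and partner B is `[CH:5]#[C:1]SC`, which bears C1 and C5.

Read the atoms off the drawing. C6 carries the ethyl group and is double-bonded to N2, which carries a methyl group and the positive charge. C3 is a methylene end with the negative charge. In partner B, C1 carries the methylthio group and C5 carries a hydrogen, with a triple bond between them. C6-C5 and C3-C1 form, so a ring of five atoms closes in the product: C6, N2, C3, C1 and C5. C6-N2 drops to a single bond, and C5-C1 ends as a double bond.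

Now follow the forecaster. The forecaster judged partner A to be an electron-rich, high-lying dipole. Such a partner should add fast on a strongly downhill surface, with an early transition state and long forming bonds. What about partner B? The forecaster thought the methylthio group would push electron density onto C5 and leave C1 relatively electrophilic. That should work against the electron demand of partner A and raise the barrier somewhat. Even so, the forecaster expected the reactivity of partner A to keep the barrier in check.

And the two forming bonds? The forecaster argued that C3 would be the more accessible and more carbanion-like end. The forecaster concluded that C3-C1 should be noticeably shorter than C6-C5 at the transition state. Both should still be long because the transition state should be early.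

Now open the calculation. The path runs in one stage. The optimised saddle point has a single imaginary frequency of 215i cm-1. What separates the atoms of the first new bond there? The structure has a C6-C5 distance of 2.49 Å at the transition state. The forecast of 2.40 Å for C6-C5 came out 0.09 Å too short, which counts as a hit. At the other new bond, the structure has a C3-C1 distance of 2.64 Å. The forecast of 2.28 Å for C3-C1 came out 0.36 Å too short. Set the two side by side: C6-C5 at the transition state, 2.49 Å, is shorter than C3-C1, 2.64 Å. The forecast that C3-C1 would be the shorter of the two does not hold. For scale, the finished ring has a C6-C5 distance of 1.51 Å at the product end of the path and a C3-C1 distance of 1.51 Å. What moves as the system crosses the saddle point? C6-C5 makes up 57% of the stretching of the two forming bonds in the imaginary mode, and C3-C1 makes up 43% of the stretching of the two forming bonds in the imaginary mode.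

How high is the climb? You need the convention first: unless something else is named, an energy here is an electronic energy with zero-point energy at ωB97M-V/def2-TZVP on geometries from B3LYP-D3(BJ)/def2-SVP in the gas phase, and a barrier is counted from the separated molecules. The calculation gives a barrier in electronic energy with zero-point energy above the complex of the two partners at ωB97M-V/def2-TZVP//B3LYP-D3(BJ)/def2-SVP in the gas phase that comes to 2.7 kcal/mol. The second figure for the same saddle point is a barrier in electronic energy with zero-point energy above the separated molecules at ωB97M-V/def2-TZVP//B3LYP-D3(BJ)/def2-SVP in the gas phase that comes to -0.3 kcal/mol. The blind forecast of 12.0 kcal/mol for the barrier in electronic energy with zero-point energy above the separated molecules at ωB97M-V/def2-TZVP//B3LYP-D3(BJ)/def2-SVP in the gas phase came out 12.3 kcal/mol too high. The minus sign means that the saddle point lies below the separated molecules, which first bind to a complex 3.0 kcal/mol below them. And the whole step? It comes with a reaction energy of -81.6 kcal/mol in electronic energy with zero-point energy between the separate, relaxed molecules of the two sides at ωB97M-V/def2-TZVP//B3LYP-D3(BJ)/def2-SVP in the gas phase.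

What does the approach cost each partner? The bill opens with 5.0 kcal/mol of electronic energy to distort partner A into its transition-state shape at B3LYP-D3(BJ)/def2-SVP in the gas phase. Beside it stands 4.2 kcal/mol of electronic energy to distort partner B into its transition-state shape at B3LYP-D3(BJ)/def2-SVP in the gas phase. Against these you set an electronic interaction energy of -14.4 kcal/mol between the two distorted partners at the transition state at B3LYP-D3(BJ)/def2-SVP in the gas phase. Turn to the frontier orbitals, and you find that the gap from the HOMO of partner A to the LUMO of partner B at B3LYP-D3(BJ)/def2-SVP, 4.0 eV, is smaller than the gap from the HOMO of partner B to the LUMO of partner A at B3LYP-D3(BJ)/def2-SVP, 6.2 eV.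

The bond orders are of Wiberg's kind, in the IAO basis and the charges are IAO charges, at B3LYP-D3(BJ)/def2-SVP. Which way does charge move? Partner A has given up 0.17 e of charge at the transition state, and partner B has taken up 0.17 e of charge at the transition state. How far have the new bonds come? The saddle point has C6-C5 with a bond order of 0.20 at the transition state and C3-C1 with a bond order of 0.15. The bonds already present in the partners stand as C6-N2 with a bond order of 1.34, C5-C1 with a bond order of 2.58 and C3-N2 with a bond order of 1.35. C6-C5 has covered 16% of the way to its product bond order, and C3-C1 has covered 12% of the way to its product bond order. On average the two forming bonds stand at 14% of their change in bond order. The blind forecast that the transition state would be early holds: this is an early transition state.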